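`C1CC1[C:7]#[N+:5][O-:2].C[C:6]#[CH:8]>>C[c:6]1[o:2][n:5][c:7](C2CC2)[cH:8]1`

`C1CC1[C:7]#[N+:5][O-:2].COC[C:6]#[CH:8]>>COC[c:6]1[o:2][n:5][c:7](C2CC2)[cH:8]1`

One class holds both reactions shown: taken from left to right as drawn, either one is a 1,3-dipolar cycloaddition of a nitrile oxide to an alkyne.

Same in both members: the left-hand side holds the nitrile oxide `C1CC1[C:7]#[N+:5][O-:2]`, with the triple bond C7-N5, a plus charge on N5, a minus charge on O2 and a cyclopropyl ring on C7. Its partner is a terminal alkyne with the triple bond C8-C6 and a hydrogen on C8: `C[C:6]#[CH:8]` in the methyl member, `COC[C:6]#[CH:8]` in the methoxymethyl member. The right-hand side is one molecule in each member, `C[c:6]1[o:2][n:5][c:7](C2CC2)[cH:8]1` and `COC[c:6]1[o:2][n:5][c:7](C2CC2)[cH:8]1`, with a five-membered ring running O2, N5, C7, C8, C6 and no formal charges. Two bonds are new on the right: C7-C8 and O2-C6. Gone are the triple bonds C7-N5 and C8-C6; each of these atom pairs stays bonded, now within the ring. The one group that changes is the substituent on C6: a methyl group in the methyl member, a methoxymethyl group in the methoxymethyl member. On both sides it sits directly on C6, an atom whose bonds change. On the left C6 is the inner alkyne carbon; on the right it is the ring carbon between O2 and C8. In the methoxymethyl member the ether oxygen stands two bonds away from C6, across a methylene, and no bond to it changes.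

Both reaction energies are defined alike: the difference between the separate, relaxed molecules of the two sides, with the left-hand side subtracted; neither the kind of energy nor the level changes: each number is an electronic reaction energy at B3LYP-D3(BJ)/def2-SVP; reaction energies are ranked with their signs, the more negative being the lower, and not ranked at 1.0 kcal/mol or less apart; the structures of reactants and products were optimised once, in the gas phase, and both media use them.

The reaction energies in the gas phase are -82.4 kcal/mol (the methyl member) and -83.5 kcal/mol (the methoxymethyl member); the methoxymethyl member's reaction energy is the lower of the two, by 1.1 kcal/mol.

For the reaction energy in a conductor-like polarizable continuum model of acetonitrile the calculation returns -79.8 kcal/mol for the methyl member and -80.6 kcal/mol for the methoxymethyl member; with a difference of 0.8 kcal/mol no lower member is named.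

On paper, the methoxymethyl member's reaction forwards and the methyl member's backwards add up to an exchange, whose energy is the methoxymethyl member's reaction energy less the methyl member's.

The shifts from the gas phase to the conductor-like model of acetonitrile are +2.6 kcal/mol (the methyl member) and +2.9 kcal/mol (the methoxymethyl member); the difference between the two changes by 0.3 kcal/mol, from -1.1 kcal/mol to -0.8 kcal/mol.

For this class the count runs over 101 pairs, which draw on 82 reactions: by size, reaction energies shift by 2.1 kcal/mol in the median and differences change by 0.4 kcal/mol; eight in ten differences change by no more than 0.9 kcal/mol; 61 pairs can be ranked in the gas phase, and in the conductor-like model of acetonitrile the ranking is unchanged in 55, reversed in none and lost, as too close, in 6; this pair is part of that count.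

If a further pair from the class is to be judged, estimate the difference in the conductor-like model of acetonitrile by the one in the gas phase; eight times out of ten the two lie within 0.9 kcal/mol; the ranking is kept in 55 of 61 ranked pairs; one reaction energy alone shifts by 2.1 kcal/mol in the median, at least double the 0.4 kcal/mol of a difference; whether the continuum model is right in itself, these counts do not say.

In this pair the difference changes by 0.3 kcal/mol, within the rule's 0.9 kcal/mol; the methoxymethyl member lies lower in the gas phase, while in the conductor-like model of acetonitrile no lower member can be named.

How often such an estimate holds was counted on some computed cases of the class; for further cases it may hold less often.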